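`Fc1cc(F)cc([C@H:1]([CH:2]=[CH2:3])[O:9][C:5](C(F)(F)F)=[NH:4])c1`

How high is the barrier of the step below at each of five levels of theory, and how far do those levels differ for this saddle point?

The ring of atoms in which the bonds change holds C1, C2, C3, N4, C5 and O9 in the step `Fc1cc(F)cc([C@H:1]([CH:2]=[CH2:3])[O:9][C:5](C(F)(F)F)=[NH:4])c1>>Fc1cc(F)cc(/[CH:1]=[CH:2]\[CH2:3][NH:4][C:5](C(F)(F)F)=[O:9])c1`. On the left, C1 carries the difluorophenyl group and is bonded to O9 and C2, and C2 is double-bonded to C3. C5 carries the trifluoromethyl group, is bonded to O9 and is double-bonded to N4. On the right, N4 is bonded to C3, C1 and C2 share the double bond, and C5 is double-bonded to O9. Reading the two sides against each other, N4-C3 forms and O9-C1 breaks. C5-O9 rises to a double bond and N4-C5 drops to a single bond. C1-C2 rises to a double bond and C2-C3 drops to a single bond. The step drawn here, read from left to right, is a [3,3]-sigmatropic rearrangement of an allylic imidate to an amide (the Overman type). At the saddle point the six reacting atoms form a chair.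

The saddle point and the minima on both sides were optimised at B3LYP-D3(BJ)/def2-SVP in the gas phase, and every other level here is a single point on those structures. What does going from the geometry's own level to each of the others do to the barrier? What does the barrier come to at each level, and what is the reaction energy at each? The setting, unless another is named: electronic energy, B3LYP-D3(BJ)/def2-SVP, the gas phase, with a barrier measured from the reactant at its lowest located minimum.

Begin with the basis set: from B3LYP-D3(BJ)/def2-SVP to B3LYP-D3(BJ)/6-31G(d)//B3LYP-D3(BJ)/def2-SVP the barrier, counted from the reactant at its lowest located minimum, falls by 1.9 kcal/mol; both barriers are in electronic energy in the gas phase. Next comes the level that also leaves out the dispersion term: from B3LYP-D3(BJ)/def2-SVP to B3LYP/6-31G(d)//B3LYP-D3(BJ)/def2-SVP the barrier, counted from the reactant at its lowest located minimum, rises by 2.7 kcal/mol; both barriers are in electronic energy in the gas phase. The dispersion term has a piece of the answer to itself on the basis set of the geometry's own level. At B3LYP-D3(BJ)/def2-SVP, in electronic energy, the D3(BJ) dispersion term lowers the barrier, counted from the reactant at its lowest located minimum, by 4.5 kcal/mol. The remaining level changes functional and basis set at once: from B3LYP-D3(BJ)/def2-SVP to ωB97M-V/def2-TZVP//B3LYP-D3(BJ)/def2-SVP the barrier, counted from the reactant at its lowest located minimum, rises by 6.6 kcal/mol; both barriers are in electronic energy in the gas phase.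

Now the barriers themselves, in the same order of levels, starting from the geometry's own level. There the step has a barrier that comes to 30.2 kcal/mol above the reactant at its lowest located minimum, in electronic energy at B3LYP-D3(BJ)/def2-SVP in the gas phase. With the basis set changed, the calculation has a barrier that comes to 28.3 kcal/mol above the reactant at its lowest located minimum, in electronic energy at B3LYP-D3(BJ)/6-31G(d)//B3LYP-D3(BJ)/def2-SVP in the gas phase. Leaving out the dispersion term on that basis set gives a barrier that comes to 32.9 kcal/mol above the reactant at its lowest located minimum, in electronic energy at B3LYP/6-31G(d)//B3LYP-D3(BJ)/def2-SVP in the gas phase. Its counterpart on the basis set of the geometry's own level has a barrier that comes to 34.7 kcal/mol above the reactant at its lowest located minimum, in electronic energy at B3LYP/def2-SVP//B3LYP-D3(BJ)/def2-SVP in the gas phase. For the remaining level the saddle point lies at a barrier that comes to 36.8 kcal/mol above the reactant at its lowest located minimum, in electronic energy at ωB97M-V/def2-TZVP//B3LYP-D3(BJ)/def2-SVP in the gas phase.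

The two ends of the step remain to be compared, level by level in that order. The geometry's own level has a reaction energy of -21.9 kcal/mol between the reactant and the product, each at its lowest located minimum, in electronic energy at B3LYP-D3(BJ)/def2-SVP in the gas phase. The change of basis set brings a reaction energy of -20.7 kcal/mol between the reactant and the product, each at its lowest located minimum, in electronic energy at B3LYP-D3(BJ)/6-31G(d)//B3LYP-D3(BJ)/def2-SVP in the gas phase. Leaving out the dispersion term on that basis set brings a reaction energy of -17.4 kcal/mol between the reactant and the product, each at its lowest located minimum, in electronic energy at B3LYP/6-31G(d)//B3LYP-D3(BJ)/def2-SVP in the gas phase. Its counterpart has a reaction energy of -18.7 kcal/mol between the reactant and the product, each at its lowest located minimum, in electronic energy at B3LYP/def2-SVP//B3LYP-D3(BJ)/def2-SVP in the gas phase. The remaining level gives a reaction energy of -17.6 kcal/mol between the reactant and the product, each at its lowest located minimum, in electronic energy at ωB97M-V/def2-TZVP//B3LYP-D3(BJ)/def2-SVP in the gas phase.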